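`Br[C:2]([CH:4]=[CH2:9])=[CH2:8].CC(C)(C)[C:3](c1ccccc1)=[S:1]`

The ring where the bonds change has six atoms, in order S1, C3, C8, C2, C4, C9, and it stands closed on the right of this reaction: `Br[C:2]([CH:4]=[CH2:9])=[CH2:8].CC(C)(C)[C:3](c1ccccc1)=[S:1]>>CC(C)(C)[C@:3]1(c2ccccc2)[CH2:8][C:2](Br)=[CH:4][CH2:9][S:1]1`. As drawn, from left to right, this step is a hetero-Diels-Alder reaction of a diene with a thiocarbonyl compound. On the left are two molecules. One is an open chain of four carbons, C8, C2, C4 and C9, with double bonds C8-C2 and C4-C9 at its two ends; C8 and C9 are methylene ends, and C2 carries a bromine atom. The other is the thiocarbonyl compound, with its double bond C3-S1; its carbon C3 bears a tert-butyl group and a phenyl group. On the right stands one molecule, a ring with sulfur as its only heteroatom. Two new bonds join the two molecules. C8-C3 forms between the methylene end next to the bromine-bearing carbon and the thiocarbonyl carbon, and C9-S1 forms between the other methylene end and sulfur. C3-S1 drops to a single bond and stays in the ring. C8-C2 and C4-C9 each drop to a single bond, and C2-C4, single in the open chain, rises to a double bond. In the product, C8 alone separates C2 from C3, while C4 and C9 stand between C2 and sulfur. C3 is a stereocentre on the right, drawn as one configuration.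

A single level serves throughout, B3LYP-D3(BJ)/def2-SVP in the gas phase, for geometries and harmonic frequencies too; in this class two molecules become one; a reaction energy here is the product side's energy less the reactant side's, taken between the separate, relaxed molecules of the two sides; ideal gases, 1 atm for each species, 298.15 K: so the free energies are defined; the entropy term is the step's change of entropy times minus the temperature, and entropy that is lost gives that term a plus sign. This step's reaction energy: -38.4 kcal/mol in electronic energy, -19.5 kcal/mol in free energy; the correction is +18.9 kcal/mol. One molecule is left where two moved and turned freely, their lost motion now vibration: the entropy term alone comes to +15.7 kcal/mol; zero-point energy and thermal enthalpy make up the other +3.2 kcal/mol of the correction. Whatever the class, over 30,148 computed steps in which two molecules become one, the largest with 28 non-hydrogen atoms, the corrections have their median at +18.1 kcal/mol; +16.0 kcal/mol to +19.8 kcal/mol holds four in five; for a step whose class is not counted, that gives the rule by the count of molecules: electronic reaction energy plus 18.1 kcal/mol, margin 2.1 kcal/mol. That margin comes from the classes counted, most of them cycloadditions, and does not hold for every class: many steps that join two molecules add only about 15 kcal/mol. Among 160 counted steps of this class the median correction is +17.9 kcal/mol; +16.9 kcal/mol to +18.9 kcal/mol holds four in five; this step lies at the upper end of that range. The class's rule gives a further step's reaction energy in free energy as its electronic reaction energy plus 17.9 kcal/mol, and its margin is 1.0 kcal/mol, and at least four in five of the counted corrections lie that near the median; such a margin covers the correction alone and says nothing of how accurate either reaction energy is. On this step the rule by the count of molecules gives -20.3 kcal/mol against -19.5 kcal/mol computed: 0.8 kcal/mol apart, inside the count's margin of 2.1 kcal/mol. The class's rule, worked likewise: -38.4 kcal/mol plus 17.9 kcal/mol gives -20.5 kcal/mol, and that lies 1.0 kcal/mol from the computed -19.5 kcal/mol, inside the class's margin of 1.0 kcal/mol; here the rule by the count of molecules comes nearer.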